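Before any number is trusted, the drawing has to be read: `O=[N+]([O-])/[CH:1]=[CH:7]/[CH:4]=[CH2:2].C[C:5](C)=[CH:3]C(=O)C(F)(F)F>>C[C:5]1(C)[CH2:2][CH:4]=[CH:7][C@@H:1]([N+](=O)[O-])[C@@H:3]1C(=O)C(F)(F)F`. In the chain of four carbons, C1 carries the nitro group, and C2, at the other end, is a methylene end. In the second molecule, C5 carries two methyl groups and C3 carries the trifluoroacetyl group. The bonds C2-C5 and C1-C3 form, and a six-membered ring closes. C4-C7 rises to a double bond, while C2-C4, C7-C1 and C5-C3 each drop to a single bond. As drawn, from left to right, this step is a Diels-Alder reaction. The transition state in question is exo, with the trifluoroacetyl carbonyl group s-cis to the reacting double bond C5-C3.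

What has to be known next? How high is the barrier, and what exactly does that word name for one saddle point? A number needs a convention: unless something else is named, an energy here is an electronic energy at ωB97M-V/def2-TZVP on geometries from B3LYP-D3(BJ)/def2-SVP in the gas phase and a barrier is counted from the separated molecules. For this saddle point the calculation arrives at a barrier that comes to 22.4 kcal/mol in electronic energy above the separated molecules at ωB97M-V/def2-TZVP//B3LYP-D3(BJ)/def2-SVP in the gas phase.

What becomes of that number once zero-point energy enters? The step then faces a barrier that comes to 24.5 kcal/mol in electronic energy with zero-point energy above the separated molecules at ωB97M-V/def2-TZVP//B3LYP-D3(BJ)/def2-SVP in the gas phase. And with enthalpy? Here the step has a barrier that comes to 23.5 kcal/mol in enthalpy above the separated molecules at ωB97M-V/def2-TZVP//B3LYP-D3(BJ)/def2-SVP in the gas phase. What does free energy make of it? The computed answer is a barrier that comes to 39.6 kcal/mol in free energy (harmonic, 1 atm) above the separated molecules at ωB97M-V/def2-TZVP//B3LYP-D3(BJ)/def2-SVP in the gas phase.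

Even that number rests on a choice about soft vibrations. The treatment after Grimme gives each vibration an entropy between that of a harmonic oscillator and that of a free rotor, closer to the rotor the softer the vibration, while zero-point energy and enthalpy stay harmonic. With this treatment the step has a barrier that comes to 39.9 kcal/mol in free energy (low modes after Grimme, 1 atm) above the separated molecules at ωB97M-V/def2-TZVP//B3LYP-D3(BJ)/def2-SVP in the gas phase. One choice remains open, the standard state. The harmonic route now has a barrier that comes to 37.7 kcal/mol in free energy (harmonic, 1 M) above the separated molecules at ωB97M-V/def2-TZVP//B3LYP-D3(BJ)/def2-SVP in the gas phase. The route after Grimme has a barrier that comes to 38.0 kcal/mol in free energy (low modes after Grimme, 1 M) above the separated molecules at ωB97M-V/def2-TZVP//B3LYP-D3(BJ)/def2-SVP in the gas phase.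

Is the electronic number tied to one level of theory? Other levels can be tried on the same geometries. With the saddle point and the minima on both sides kept as optimised at B3LYP-D3(BJ)/def2-SVP, the barrier in electronic energy above the separated molecules in the gas phase comes to 15.0 kcal/mol at B3LYP-D3(BJ)/def2-SVP, 28.4 kcal/mol at B3LYP/6-31G(d), 19.0 kcal/mol at M06-2X/6-311+G(d,p), 22.2 kcal/mol at ωB97X-D/6-311+G(d,p) and 22.4 kcal/mol at ωB97M-V/def2-TZVP. Each shift can also be counted against the level that supplied the geometries. In electronic energy in the gas phase, the change from B3LYP-D3(BJ)/def2-SVP to B3LYP/6-31G(d)//B3LYP-D3(BJ)/def2-SVP raises the barrier, counted from the separated molecules, by 13.4 kcal/mol. Next, in electronic energy in the gas phase, the change from B3LYP-D3(BJ)/def2-SVP to M06-2X/6-311+G(d,p)//B3LYP-D3(BJ)/def2-SVP raises the barrier, counted from the separated molecules, by 4.0 kcal/mol. Then, in electronic energy in the gas phase, the change from B3LYP-D3(BJ)/def2-SVP to ωB97X-D/6-311+G(d,p)//B3LYP-D3(BJ)/def2-SVP raises the barrier, counted from the separated molecules, by 7.2 kcal/mol.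

What does a surrounding continuum do? Four models can be tried. With the first, the barrier, counted from the separated molecules, rises by 1.1 kcal/mol on the way from the gas phase into a conductor-like polarizable continuum model of acetonitrile, at B3LYP-D3(BJ)/def2-SVP, in electronic energy. With the second, the barrier, counted from the separated molecules, moves by 1.0 kcal/mol on the way from the gas phase into the SMD (solvation model based on density) continuum model of acetonitrile, at B3LYP-D3(BJ)/def2-SVP, in electronic energy: the two values count as about the same. With the third, the barrier, counted from the separated molecules, moves by 0.7 kcal/mol on the way from the gas phase into a conductor-like polarizable continuum model of toluene, at B3LYP-D3(BJ)/def2-SVP, in electronic energy: the two values count as about the same. With the fourth, the barrier, counted from the separated molecules, rises by 1.5 kcal/mol on the way from the gas phase into the SMD (solvation model based on density) continuum model of toluene, at B3LYP-D3(BJ)/def2-SVP, in electronic energy.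

Where does the step lead? The path shows a -23.9 kcal/mol reaction energy in electronic energy between the minima at the two ends of the path at B3LYP-D3(BJ)/def2-SVP in the gas phase. The step ends with a -30.8 kcal/mol reaction energy in electronic energy between the minima at the two ends of the path at ωB97M-V/def2-TZVP//B3LYP-D3(BJ)/def2-SVP in the gas phase.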